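How high is the barrier for the step below, and how close do the two reacting carbons stand at its transition state?

The step as drawn: `FC(F)(F)c1c(N(C(COc2ccccc2C(C)(C)C)=O)C[CH:9]=[CH2:3])[c:6]cc(O)c1>>CC(C)(c1c(OCC(=O)N2c3[c:6]([C@@H:9](C2)[CH2:3])cc(O)cc3C(F)(F)F)cccc1)C`

The step is a closure of a five-membered ring by an aryl radical onto an allyl group.

Read the left side. C6 is the ring carbon that carries the radical, and it bears no hydrogen. Next to it stands the ring carbon bonded to the amide nitrogen. The other neighbour of that nitrogen-bearing carbon holds the trifluoromethyl group, and a hydroxyl group sits on the ring as well. The nitrogen carries the allyl group, whose alkene is made up of C9, the inner carbon, and C3, the outer one. The nitrogen also carries a carbonyl group, whose chain runs through an oxygen to a second benzene ring with a tert-butyl group.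

One bond has to form: C9-C6 is the new bond. No bond breaks. C3-C9 becomes a single bond, and on the right side C3 is a methylene end that carries the radical. The right side also shows the nitrogen in a five-membered ring fused to the benzene ring.

Two things are open about the geometry. How far apart are C9 and C6 at the saddle point? And what length does C3-C9 have there?

The optimised transition state has C9-C6 measuring 2.29 Å at the transition state and C3-C9 at 1.35 Å at the transition state. The alkene of the reactant has a C3-C9 separation of 1.32 Å at the start of the path. The product has C9-C6 at 1.52 Å at the product end and C3-C9 at 1.48 Å at the end of the path.

Now the energies. For these, counting starts at the reactant-side minimum, in gas-phase free energy (Grimme's treatment of low modes, at 298 K and 1 atm). Both energies and geometries stem from OrbMol v2 (a neural network potential).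

How high is the climb to the transition state? The calculation gives a barrier of 6.4 kcal/mol. The path was followed from a single initial conformer.

And where does the step end? The ring closure comes with a -29.8 kcal/mol reaction energy, from the first minimum to the last. The potential was built to copy ωB97M-V in def2-TZVPD.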